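The question is how the step `C[Si](C)(C)O[C:5]1=[CH:8][CH:6]=[CH:3][C@@H:2]1[SiH3:9]>>C[Si](C)(C)O[C:5]1=[CH:2][C@@H:3]([SiH3:9])[CH:6]=[CH:8]1` runs, from its structures to its barrier.

The reactant is a five-membered carbon ring. Its silyl group, Si9, is bonded to C2, which also carries one hydrogen and has C3 and C5 as ring neighbours. C5 carries the trimethylsiloxy group and is double-bonded to C8, while C3 is double-bonded to C6. C3, C6 and C8 each carry one hydrogen and no other group. In the product Si9 is bonded to C3, and the trimethylsiloxy group is still on C5. Reading the two drawings against each other, Si9-C3 forms and Si9-C2 breaks. C2-C5 and C6-C8 rise to double bonds, and C3-C6 and C8-C5 drop to single bonds. As drawn, from left to right, this step is a [1,5]-sigmatropic shift of a silyl group around a cyclopentadiene ring.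

The forecaster pictured a bridged transition state with silicon in contact with both C2 and C3. The forecaster reasoned that the bond lost at C2 and the bond made at C3 were of the same kind. It concluded that the two would change together. The two carbon-silicon distances would then pass through equality at the saddle point. The transition state should for the same reason lie central between the two ends. The forecaster assumed that no charge separation would split the motion. The path should therefore run in a single stage with no intermediate. The forecaster argued that the bridging silicon would stabilise the ring fragment and would thereby hold the barrier down.

Now to the path. For its energies, barriers are counted from the minimum at the reactant end of the path; unless something else is named they are given in electronic energy, in the gas phase, at B3LYP-D3(BJ)/def2-SVP. By bond order is meant the Wiberg bond order in the IAO basis, by charge the IAO charge. The atom to watch is Si9, with its contacts to C2 and C3: 2% into the stretch of the path in which the bonds change, the electronic energy at B3LYP-D3(BJ)/def2-SVP in the gas phase stands at 3.8 kcal/mol above the minimum at the reactant end of the path; Si9-C3 is 2.54 Å long (bond order 0.07), Si9-C2 is 1.94 Å long (0.79).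

Where does the transition state lie? The transition state lies at 48% of the stretch of the path in which the bonds change. The blind forecast that the transition state would be central holds: judged by how far the bond changes have come, the transition state is central.

The calculation gives a barrier in electronic energy above the minimum at the reactant end of the path at B3LYP-D3(BJ)/def2-SVP in the gas phase that comes to 16.2 kcal/mol. Beside it stands a barrier in electronic energy above the minimum at the reactant end of the path at ωB97M-V/def2-TZVP//B3LYP-D3(BJ)/def2-SVP in the gas phase that comes to 14.5 kcal/mol. On the height of the climb, the blind forecast of 14.0 kcal/mol for the barrier in electronic energy above the minimum at the reactant end of the path at B3LYP-D3(BJ)/def2-SVP in the gas phase lies 2.2 kcal/mol under the calculated value.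

Bond by bond, Si9-C3 is half changed at 47% of the stretch of the path in which the bonds change, and Si9-C2 is half changed at 48% of that stretch. As for the sequence, the blind forecast that the two bonds would change together along the path is left without a verdict here.

Si9 is again the atom to watch: 74% into the stretch of the path in which the bonds change, the electronic energy at B3LYP-D3(BJ)/def2-SVP in the gas phase stands at 9.8 kcal/mol above the minimum at the reactant end of the path; Si9-C3 is 1.96 Å long (bond order 0.74), Si9-C2 is 2.39 Å long (0.13). At 74% of that stretch the path is not yet at its end: the energy there lies 8.1 kcal/mol above the minimum at the product end of the path. The step has a reaction energy in electronic energy between the minima at the two ends of the path at B3LYP-D3(BJ)/def2-SVP in the gas phase that comes to 1.7 kcal/mol. The blind forecast that the path would run in one stage holds: the path has a single stage.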